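The trifluoromethyl member: `CO[B:3](OC)[C:6](C)(C)[C:5](C(F)(F)F)=[O:4]>>CO[B:3](OC)[O:4][C:5](C(F)(F)F)=[C:6](C)C`. The ethyl member: `CC[C:5](=[O:4])[C:6](C)(C)[B:3](OC)OC>>CC[C:5]([O:4][B:3](OC)OC)=[C:6](C)C`.

Read from left to right, both reactions drawn here are of one class: each is a 1,3-shift of boron from carbon to oxygen in an alpha-boryl ketone.

Same in both: a ketone with boron on its alpha carbon. B3 carries two methoxy groups and is bonded to C6. C6 also carries two methyl groups and is bonded to the carbonyl carbon C5, which is double-bonded to O4. The drawn change is also the same in both: B3-O4 forms and B3-C6 breaks. C6-C5 rises to a double bond, and C5-O4 drops to a single bond.

What differs is the group on C5. The trifluoromethyl member has a carbon bearing three fluorines there; the ethyl member has a two-carbon chain. This group sits directly on C5, one bond away from O4, which gains a bond to boron, and one bond away from C6, which loses its bond to boron. As drawn, C5 makes and breaks no bond itself; its bonds to O4 and C6 change order. The group's own bond to C5 stays intact.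

Each product is an alkene. B3 now carries three oxygens: its two methoxy groups and O4. O4 sits on C5 next to the varied group, and C6 keeps its two methyl groups.

Gaps of 1.0 kcal/mol or less are left uncalled; both members' barriers are counted from the reactant at its lowest located minimum; all barriers here are electronic energies from one level, B3LYP-D3(BJ)/def2-SVP; the geometries come from the gas phase for both media.

In the gas phase the calculation gives 33.0 kcal/mol for the trifluoromethyl member and 26.5 kcal/mol for the ethyl member; the ethyl member's is the lower by 6.5 kcal/mol.

In a conductor-like polarizable continuum model of toluene one finds a barrier of 33.2 kcal/mol for the trifluoromethyl member and of 26.4 kcal/mol for the ethyl member: the two lie 6.8 kcal/mol apart, and the ethyl member has the lower barrier.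

Between the gas phase and the conductor-like model of toluene the two barriers move by +0.2 kcal/mol (the trifluoromethyl member) and -0.1 kcal/mol (the ethyl member); the gap between the two, counted as the ethyl member's barrier less the trifluoromethyl member's, changes from -6.5 kcal/mol to -6.8 kcal/mol, by 0.3 kcal/mol.

For the 30 pairs counted in this class, which 35 reactions make up, the median size of a barrier's move is 0.5 kcal/mol, that of a gap's move 0.3 kcal/mol; 0.8 kcal/mol or less is the move of eight gaps in ten; where the gap is called in the gas phase, in 23 pairs, the order holds in the conductor-like model of toluene in 22, turns in none and is too close to call in 1; the class's count takes in this pair too.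

For a further pair of this class, the gap in the gas phase stands for the gap in the conductor-like model of toluene, give or take 0.8 kcal/mol in eight cases of ten; a barrier by itself moves by 0.5 kcal/mol in the median, more than a gap (0.3 kcal/mol) but less than twice as far; none of these numbers says how accurate the continuum model is.

For this pair the gap's move is 0.3 kcal/mol: within the 0.8 kcal/mol that covers eight cases of ten; the pair's order holds: the ethyl member has the lower barrier in the gas phase and in the conductor-like model of toluene.

How often such an estimate holds was counted on some computed cases of the class; for further cases it may hold less often.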